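How high is the barrier for `c1ccc([N-:7][N+:8]#[CH:6])cc1.C[Se][CH:2]=[CH2:5]>>C[Se][C@H:2]1[CH:6]=[N:8][N:7](c2ccccc2)[CH2:5]1`, and how much does that number depend on the level of theory?

Let us begin with the bonds. C6-C2 and N7-C5 have to be made, and these two new bonds close the ring. Nothing is drawn as breaking outright. C2-C5 drops to a single bond, and C6-N8 is drawn triple in the reactant and double in the product. Now look at the atoms. C6 carries one hydrogen and is bonded to N8, N8 is bonded to N7, and N7 carries the phenyl group. N8 bears the formal plus charge and N7 the formal minus charge. In the other molecule, the selenium with its methyl group stands on C2, and C5 is the methylene end. So the new bonds join C6 to the carbon bearing selenium and N7 to the methylene end, and the product has a five-membered ring of C2, C6, N8, N7 and C5.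

As drawn, from left to right, this step is a 1,3-dipolar cycloaddition of a nitrile imine to an alkene.

At the saddle point the reacting atoms form a ring of five atoms. That saddle point and the minima on both sides were optimised at B3LYP-D3(BJ)/def2-SVP, and every other level in this answer is a single point on those same geometries. Two questions stand open. How high is the barrier at each level? And how far does each value stand from the one at the level of the geometry?

Unless something else is named, an energy here is an electronic energy at B3LYP-D3(BJ)/def2-SVP in the gas phase and a barrier is counted from the separated molecules.

On those terms the calculation gives a 4.1 kcal/mol barrier above the separated molecules, in electronic energy at B3LYP-D3(BJ)/def2-SVP in the gas phase. Now for the other levels on the same structures. The list opens with a 13.2 kcal/mol barrier above the separated molecules, in electronic energy at B3LYP/def2-SVP//B3LYP-D3(BJ)/def2-SVP in the gas phase. Next comes a 3.6 kcal/mol barrier above the separated molecules, in electronic energy at PBE0-D3(BJ)/def2-SVP//B3LYP-D3(BJ)/def2-SVP in the gas phase. Beside it stands a 5.4 kcal/mol barrier above the separated molecules, in electronic energy at PBE0-D3(BJ)/def2-TZVP//B3LYP-D3(BJ)/def2-SVP in the gas phase. Two levels remain, and the first of these yields a 7.1 kcal/mol barrier above the separated molecules, in electronic energy at ωB97X-D/def2-SVP//B3LYP-D3(BJ)/def2-SVP in the gas phase. The list closes with a 9.4 kcal/mol barrier above the separated molecules, in electronic energy at ωB97X-D/def2-TZVP//B3LYP-D3(BJ)/def2-SVP in the gas phase.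

Now the other end of the path. For the level of the geometry, the computed value is a -66.2 kcal/mol reaction energy between the separate, relaxed molecules of the two sides, in electronic energy at B3LYP-D3(BJ)/def2-SVP in the gas phase. The other levels begin with a -57.9 kcal/mol reaction energy between the separate, relaxed molecules of the two sides, in electronic energy at B3LYP/def2-SVP//B3LYP-D3(BJ)/def2-SVP in the gas phase. Then there is a -75.4 kcal/mol reaction energy between the separate, relaxed molecules of the two sides, in electronic energy at PBE0-D3(BJ)/def2-SVP//B3LYP-D3(BJ)/def2-SVP in the gas phase, and next to it a -69.8 kcal/mol reaction energy between the separate, relaxed molecules of the two sides, in electronic energy at PBE0-D3(BJ)/def2-TZVP//B3LYP-D3(BJ)/def2-SVP in the gas phase. The set closes with a -74.4 kcal/mol reaction energy between the separate, relaxed molecules of the two sides, in electronic energy at ωB97X-D/def2-SVP//B3LYP-D3(BJ)/def2-SVP in the gas phase and a -67.5 kcal/mol reaction energy between the separate, relaxed molecules of the two sides, in electronic energy at ωB97X-D/def2-TZVP//B3LYP-D3(BJ)/def2-SVP in the gas phase.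

That leaves the second question, and we take the levels in the same order. Starting the comparison, from B3LYP-D3(BJ)/def2-SVP to B3LYP/def2-SVP//B3LYP-D3(BJ)/def2-SVP the barrier, counted from the separated molecules, rises by 9.1 kcal/mol; both barriers are in electronic energy in the gas phase. Next in line, from B3LYP-D3(BJ)/def2-SVP to PBE0-D3(BJ)/def2-SVP//B3LYP-D3(BJ)/def2-SVP the barrier, counted from the separated molecules, moves by 0.5 kcal/mol: the two values count as about the same; both barriers are in electronic energy in the gas phase. Beside it, from B3LYP-D3(BJ)/def2-SVP to PBE0-D3(BJ)/def2-TZVP//B3LYP-D3(BJ)/def2-SVP the barrier, counted from the separated molecules, rises by 1.3 kcal/mol; both barriers are in electronic energy in the gas phase. Then, from B3LYP-D3(BJ)/def2-SVP to ωB97X-D/def2-SVP//B3LYP-D3(BJ)/def2-SVP the barrier, counted from the separated molecules, rises by 3.0 kcal/mol; both barriers are in electronic energy in the gas phase. Closing the list, from B3LYP-D3(BJ)/def2-SVP to ωB97X-D/def2-TZVP//B3LYP-D3(BJ)/def2-SVP the barrier, counted from the separated molecules, rises by 5.3 kcal/mol; both barriers are in electronic energy in the gas phase.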